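Take the drawing first: `N#Cc1ccc(-c2cccc(-[c:4]3[n:5][s:8][c:9](=O)[o:3]3)c2)cc1>>N#Cc1ccc(-c2cccc([C:4]#[N+:5][S-:8])c2)cc1.O=[C:9]=[O:3]`. On the left stands a five-membered ring of C4, N5, S8, C9 and O3. C4 carries a benzene ring, and that ring bears, meta to C4, a second benzene ring with a cyano group para to the link between them. C4 has N5 and O3 as its ring neighbours. C9 carries the carbonyl oxygen, and its two ring neighbours are S8 and O3. On the right the ring is gone. C4 still holds the aryl group and is drawn with a triple bond to N5. N5 has a formal positive charge, and S8, bonded to N5, has a formal negative one. C9 and O3 have left with the carbonyl oxygen as carbon dioxide. Reading the two sides against each other, two bonds must break: C4-O3 and S8-C9.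

As drawn, from left to right, this step is a loss of carbon dioxide from a 1,3,4-oxathiazol-2-one to a nitrile sulfide.

What has to be known before anyone quotes a barrier for this step? How high is the saddle point above the ring, and where do the products stand in energy against the ring? And how far do those two numbers differ from level to level? The saddle point and the minima on both sides were optimised at B3LYP-D3(BJ)/def2-SVP, and every other level named from now on is a single point on those geometries.

Energies are given in electronic energy at B3LYP-D3(BJ)/def2-SVP in the gas phase, unless something else is named, and a barrier is counted from the reactant at its lowest located minimum. For the height of the saddle point, the calculation gives a barrier of 34.2 kcal/mol in electronic energy above the reactant at its lowest located minimum at B3LYP-D3(BJ)/def2-SVP in the gas phase. Beside it stands a reaction energy in electronic energy between the separate, relaxed molecules of the two sides at B3LYP-D3(BJ)/def2-SVP in the gas phase that comes to 15.0 kcal/mol.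

A sceptic asks next what a change of basis set alone does to these figures, so take the two levels that differ from the geometry's own in that respect. One of them returns a barrier of 34.6 kcal/mol in electronic energy above the reactant at its lowest located minimum at B3LYP-D3(BJ)/6-31G(d)//B3LYP-D3(BJ)/def2-SVP in the gas phase. For the products, this single point has a reaction energy in electronic energy between the separate, relaxed molecules of the two sides at B3LYP-D3(BJ)/6-31G(d)//B3LYP-D3(BJ)/def2-SVP in the gas phase that comes to 15.6 kcal/mol. What does that amount to against the starting figure? Set against B3LYP-D3(BJ)/def2-SVP, B3LYP-D3(BJ)/6-31G(d)//B3LYP-D3(BJ)/def2-SVP moves the barrier, counted from the reactant at its lowest located minimum, by 0.5 kcal/mol, which counts as about the same, both in electronic energy in the gas phase. The other one returns a barrier of 33.5 kcal/mol in electronic energy above the reactant at its lowest located minimum at B3LYP-D3(BJ)/def2-TZVP//B3LYP-D3(BJ)/def2-SVP in the gas phase. Its figure for the products is a reaction energy in electronic energy between the separate, relaxed molecules of the two sides at B3LYP-D3(BJ)/def2-TZVP//B3LYP-D3(BJ)/def2-SVP in the gas phase that comes to 12.0 kcal/mol. And the shift this time? Set against B3LYP-D3(BJ)/def2-SVP, B3LYP-D3(BJ)/def2-TZVP//B3LYP-D3(BJ)/def2-SVP moves the barrier, counted from the reactant at its lowest located minimum, by 0.6 kcal/mol, which counts as about the same, both in electronic energy in the gas phase.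

What happens with another functional? Three levels remain, and each of them brings a functional of its own. The calculation has a barrier of 38.6 kcal/mol in electronic energy above the reactant at its lowest located minimum at M06-2X/6-311+G(d,p)//B3LYP-D3(BJ)/def2-SVP in the gas phase. Its products come with a reaction energy in electronic energy between the separate, relaxed molecules of the two sides at M06-2X/6-311+G(d,p)//B3LYP-D3(BJ)/def2-SVP in the gas phase that comes to 16.0 kcal/mol. How large is the shift here? Set against B3LYP-D3(BJ)/def2-SVP, M06-2X/6-311+G(d,p)//B3LYP-D3(BJ)/def2-SVP raises the barrier, counted from the reactant at its lowest located minimum, by 4.4 kcal/mol, both in electronic energy in the gas phase.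

The next single point gives a barrier of 41.2 kcal/mol in electronic energy above the reactant at its lowest located minimum at PBE0-D3(BJ)/def2-TZVP//B3LYP-D3(BJ)/def2-SVP in the gas phase. For the two sides it has a reaction energy in electronic energy between the separate, relaxed molecules of the two sides at PBE0-D3(BJ)/def2-TZVP//B3LYP-D3(BJ)/def2-SVP in the gas phase that comes to 21.5 kcal/mol. Again the same question: how far from the starting figure? Set against B3LYP-D3(BJ)/def2-SVP, PBE0-D3(BJ)/def2-TZVP//B3LYP-D3(BJ)/def2-SVP raises the barrier, counted from the reactant at its lowest located minimum, by 7.0 kcal/mol, both in electronic energy in the gas phase.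

One level is left to check, and it returns a barrier of 41.2 kcal/mol in electronic energy above the reactant at its lowest located minimum at ωB97X-D/def2-TZVP//B3LYP-D3(BJ)/def2-SVP in the gas phase. Its products come with a reaction energy in electronic energy between the separate, relaxed molecules of the two sides at ωB97X-D/def2-TZVP//B3LYP-D3(BJ)/def2-SVP in the gas phase that comes to 17.3 kcal/mol. What remains is the shift for this level. Set against B3LYP-D3(BJ)/def2-SVP, ωB97X-D/def2-TZVP//B3LYP-D3(BJ)/def2-SVP raises the barrier, counted from the reactant at its lowest located minimum, by 7.0 kcal/mol, both in electronic energy in the gas phase.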